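Student: Looking at `O=[C:3]=[CH:4]F.FC(F)(F)c1ccc([CH:8]=[O:6])cc1>>O=[C:3]1[C@@H:4](F)[C@@H:8](c2ccc(C(F)(F)F)cc2)[O:6]1`, which bonds have to be made, which have to go, and what do the two sides look like?

Tutor: Two bonds have to be made: C4-C8 forms and C3-O6 forms. C4-C3 drops to a single bond, and C8-O6 drops to a single bond. No pair of bonded atoms on the left comes apart altogether, and no atom leaves. The step drawn here, read from left to right, is a [2+2] cycloaddition of a ketene with a carbonyl compound to a beta-lactone.

Take the left side one molecule at a time. One partner is fluoroketene, a small open chain. Its carbon C3 has two double bonds, one to an unlabelled oxygen and one to C4. Its carbon C4 carries one fluorine and one hydrogen. The other partner is a benzaldehyde with a trifluoromethyl group on the ring carbon para to the aldehyde group. Its aldehyde carbon C8 carries one hydrogen and the benzene ring, and it has a double bond to O6.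

The right side is a single molecule, the beta-lactone, and it holds a four-membered ring. In that ring O6 is joined to C3 and C8, and C4 is joined to C3 and C8. The carbonyl group of the lactone is C3 with the unlabelled oxygen. C4 and C8 each have four different neighbours in the product, and the drawing gives each of these two stereocentres a defined configuration.

A reaction energy is the difference between the separate, relaxed molecules of the two sides; the comparison is of electronic energies in the gas phase; one set of geometries, optimised at B3LYP-D3(BJ)/def2-SVP, serves both levels. At B3LYP-D3(BJ)/def2-SVP this step's reaction energy is -39.9 kcal/mol; at B3LYP-D3(BJ)/def2-TZVP it is -34.0 kcal/mol: a shift of +5.9 kcal/mol. Among the 383 steps counted for this class, the shift has its median at +6.3 kcal/mol; +5.4 kcal/mol to +7.4 kcal/mol holds eight of ten; this step, one of those counted, lies inside that span. As to a further step of the class, the class's rule gives that step's reaction energy at B3LYP-D3(BJ)/def2-TZVP as the one at B3LYP-D3(BJ)/def2-SVP plus 6.3 kcal/mol, usually to within 1.1 kcal/mol, as far as that span reaches from the median; what the margin covers is the shift's spread among the counted steps, not the error of either level. Worked on this step, -39.9 kcal/mol plus 6.3 kcal/mol makes -33.6 kcal/mol; at B3LYP-D3(BJ)/def2-TZVP the calculation gives -34.0 kcal/mol, 0.4 kcal/mol away, inside the margin.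

How often such an estimate holds was counted on some computed cases of the class; for further cases it may hold less often.

This step's reaction energy is better taken from ωB97M-V/def2-TZVP, which on the same geometries gives -41.6 kcal/mol.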